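`COC(OC)[C:8](/[CH:4]=[N:1]/C)=[CH:2]/[O:7][C:9](C)=O`

N1-C9 has to be made and O7-C9 has to be broken in `COC(OC)[C:8](/[CH:4]=[N:1]/C)=[CH:2]/[O:7][C:9](C)=O>>COC(OC)/[C:8](=[CH:4]/[N:1](C)[C:9](C)=O)[CH:2]=[O:7]`. As drawn, from left to right, this step is a 1,5-shift of an acyl group from oxygen to nitrogen.

The reactant is one open-chain molecule built around C8, a carbon with three carbon neighbours and no hydrogen. One neighbour is the acetal carbon, which carries two methoxy groups and one hydrogen and has no bond on the list of changes. The second neighbour is C2, joined to C8 by a double bond. The third is C4, joined to C8 by a single bond. C2 carries one hydrogen and O7, and O7 carries an acetyl group through C9, so this end of the molecule is an enol acetate. C9 is the carbonyl carbon of that acetyl group: it bears a methyl group and a carbonyl oxygen, and it keeps both through the step. C4 carries one hydrogen and a double bond to N1, and N1 bears a methyl group, so the other end is an imine. Read along the chain, N1, C4, C8, C2 and O7 are five atoms in a row, with the acetyl group on O7 at one end and N1 at the other. One molecule goes in and one comes out, with the same atoms and no formal charge on either side.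

The acetyl group changes its place: N1-C9 forms and O7-C9 breaks. The other four changes lie along the chain. N1-C4 drops to a single bond, C4-C8 rises to a double bond, C8-C2 drops to a single bond, and C2-O7 rises to a double bond. The product is an amide whose nitrogen N1 bears the methyl group, the acetyl group and the alkene carbon C4, and C8 now carries an aldehyde group, made up of C2 and O7, beside the acetal carbon.

Counted from the reactant at its lowest located minimum; in this class one molecule passes through the saddle point; all at B3LYP-D3(BJ)/def2-SVP, geometries and harmonic frequencies too, as an ideal gas at 298.15 K and 1 atm. A Gibbs free energy of activation adds to the electronic barrier the changes in zero-point energy, thermal enthalpy and, times minus the temperature, entropy. The barrier goes from 9.6 kcal/mol in electronic energy to 12.4 kcal/mol in free energy: by +2.8 kcal/mol. One molecule keeps its translation and nearly all its rotation: the entropy term alone comes to +3.6 kcal/mol. Four in five of 96 counted reactions of the class show a correction from +1.2 kcal/mol to +2.5 kcal/mol, median +2.0 kcal/mol; here it lies over that range. Adding 2.0 kcal/mol to the electronic barrier of each of these reactions gave the one in free energy to within 0.8 kcal/mol in at least four cases in five: the margin to keep. 9.6 kcal/mol plus 2.0 kcal/mol makes 11.6 kcal/mol; computed: 12.4 kcal/mol; the gap, 0.8 kcal/mol, lies inside the margin; the margin is the longer of that range's two sides from the median, so a reaction beyond the end nearer the median can still lie inside it.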